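`C[C@:5]1(c2cc(F)cc(F)c2)[CH2:4][C:6](=O)[O:9]1`

Draw the four-membered lactone and start with what hangs on the ring. C5 carries a methyl group and a difluorophenyl ring, and it is also bonded to the ring oxygen O9. Next to C5 sits the methylene C4. C4 is bonded to the carbonyl carbon C6, and C6 closes the ring through O9. There are two ways to pull this ring apart into two separate molecules, and each one breaks two opposite ring bonds.

In the loss of a ketene, C4-C5 breaks and O9-C6 breaks. C4-C6 rises to a double bond, and C5-O9 rises to a double bond. The products are the aryl methyl ketone `CC(=O)c1cc(F)cc(F)c1` and ketene `C=C=O`, and the full change is `C[C@:5]1(c2cc(F)cc(F)c2)[CH2:4][C:6](=O)[O:9]1>>C[C:5](c1cc(F)cc(F)c1)=[O:9].O=[C:6]=[CH2:4]`.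

In the loss of carbon dioxide, C4-C6 breaks and C5-O9 breaks. C4-C5 rises to a double bond, and O9-C6 rises to a double bond. The products are the alkene `C=C(C)c1cc(F)cc(F)c1` and carbon dioxide `O=C=O`, and the full change is `C[C@@:5]1(c2cc(F)cc(F)c2)[CH2:4][C:6](=O)[O:9]1>>C[C:5](c1cc(F)cc(F)c1)=[CH2:4].O=[C:6]=[O:9]`. The lactone drawn here is the mirror image of the one drawn for the loss of a ketene, but either enantiomer can take either path.

The forecaster reasoned that the substitution at C5 would decide the matter. It reasoned that positive charge would develop on C5 on the carbon dioxide path. The forecaster expected that a tertiary benzylic carbon would stabilize that charge. It thought that the departing carboxylate end should take up the negative charge. The forecaster judged that carbon dioxide would be an exceptionally stable fragment. The ketene path was thought to offer no comparable stabilized cation. The forecaster thought that ketene would be a high-energy fragment and that the ketone would not make up for it. The forecaster expected that the carbon dioxide path would have the lower barrier, and it guessed a definite size for the gap.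

Unless something else is named, an energy here is an electronic energy at ωB97M-V/def2-TZVP on geometries from B3LYP-D3(BJ)/def2-SVP in the gas phase, and a barrier is counted from the reactant at its lowest located minimum. On the choice of path, the blind forecast that the loss of carbon dioxide path would have the lower barrier holds: the barrier in electronic energy above the reactant at its lowest located minimum at ωB97M-V/def2-TZVP//B3LYP-D3(BJ)/def2-SVP in the gas phase on the loss of carbon dioxide path, 39.3 kcal/mol, is lower than that on the loss of a ketene path, 55.0 kcal/mol. The blind forecast of 12.0 kcal/mol for the gap by which the loss of carbon dioxide path would lie below the other, both barriers taken in electronic energy above the reactant at its lowest located minimum at ωB97M-V/def2-TZVP//B3LYP-D3(BJ)/def2-SVP in the gas phase, came out 3.7 kcal/mol too small.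

With the barriers in hand, a chemist wants to see what the ring looks like at the top of each path. By bond order is meant the Wiberg bond order in the IAO basis, at B3LYP-D3(BJ)/def2-SVP.

Take the ketene route to its saddle point, where the calculation shows lengths of 2.41 Å for C4-C5 and 1.63 Å for O9-C6 at the transition state of the loss of a ketene path. C4-C5 has covered 70% of the way to its product bond order. O9-C6 has covered 44% of the way to its product bond order. Put in terms of the two breaking bonds, at the transition state of the loss of a ketene path, C4-C5 is further along than O9-C6.

Now the same look at the other route, whose optimised saddle point has lengths of 1.71 Å for C4-C6 and 2.26 Å for C5-O9 at the transition state of the loss of carbon dioxide path. C4-C6 has covered 32% of the way to its product bond order. C5-O9 has covered 84% of the way to its product bond order. For this pair of breaking bonds, at the transition state of the loss of carbon dioxide path, C4-C6 is less advanced than C5-O9. As for where the saddle point sits along each route, the transition state is central in both paths.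

Setting the two routes side by side, the loss of carbon dioxide path is favoured over the loss of a ketene path, of the paths computed. In numbers, the barrier in electronic energy above the reactant at its lowest located minimum at ωB97M-V/def2-TZVP//B3LYP-D3(BJ)/def2-SVP in the gas phase of the loss of a ketene path lies 15.7 kcal/mol above that of the loss of carbon dioxide path.

Next come the products of each route, with the fragments fully apart. Here the reaction energy in electronic energy between the separate, relaxed molecules of the two sides at ωB97M-V/def2-TZVP//B3LYP-D3(BJ)/def2-SVP in the gas phase on the loss of a ketene path, 27.1 kcal/mol, is higher than that on the loss of carbon dioxide path, -7.6 kcal/mol.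

One more comparison uses the energies from the structure optimisations themselves: the barrier in electronic energy above the reactant at its lowest located minimum at B3LYP-D3(BJ)/def2-SVP in the gas phase on the loss of a ketene path, 48.2 kcal/mol, is higher than that on the loss of carbon dioxide path, 32.5 kcal/mol.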